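`C[C:3](=[O:6])[C@H:9](CC#N)[SiH:7](C)C`

The carbonyl carbon C3 bears a methyl group and the oxygen O6. Its neighbour C9 bears a hydrogen, a cyanomethyl group and the dimethylsilyl group built on Si7, whose silicon carries two methyl groups and a hydrogen of its own. The reaction as drawn is `C[C:3](=[O:6])[C@H:9](CC#N)[SiH:7](C)C>>C/[C:3]([O:6][SiH:7](C)C)=[CH:9]\CC#N`. The step drawn here, read from left to right, is a 1,3-shift of a silyl group from carbon to oxygen. Between the two structures the Si7-O6 bond forms and the Si7-C9 bond breaks; C3-O6 drops to a single bond and C9-C3 rises to a double bond.

From these structures one would expect the energy balance to favour the product. The forecaster reasoned that a silicon-oxygen bond should be much stronger than a silicon-carbon bond. It reasoned that the carbon-oxygen double bond given up would be compensated by the carbon-carbon double bond gained. The forecaster argued that the cyano group should help by stabilizing negative character on C9 as the silicon departs. It expected the small dimethylsilyl group to ease the approach to oxygen. For the climb, the forecaster reasoned that the carbon-silicon bond would be only partly compensated at the moment of crossing. It assumed that no base or nucleophile would be present to activate silicon. It expected these two points to push the barrier up. The forecaster thought the cyano group would bring the barrier down somewhat by stabilizing charge at C9. It expected the ketone oxygen to be reasonably nucleophilic.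

How high the crossing lies is the next question. Unless something else is named, an energy here is an electronic energy at ωB97M-V/def2-TZVP on geometries from B3LYP-D3(BJ)/def2-SVP in the gas phase, and a barrier is counted from the minimum at the reactant end of the path. The calculation finds a barrier of 27.5 kcal/mol in electronic energy above the minimum at the reactant end of the path at ωB97M-V/def2-TZVP//B3LYP-D3(BJ)/def2-SVP in the gas phase. The blind forecast of 31.0 kcal/mol for the barrier in electronic energy above the minimum at the reactant end of the path at ωB97M-V/def2-TZVP//B3LYP-D3(BJ)/def2-SVP in the gas phase was 3.5 kcal/mol too high.

That figure is one of several that describe the same saddle point. With zero-point energy included, the step has a barrier of 26.4 kcal/mol in electronic energy with zero-point energy above the minimum at the reactant end of the path at ωB97M-V/def2-TZVP//B3LYP-D3(BJ)/def2-SVP in the gas phase. Passing to enthalpy, one reaches a barrier of 26.2 kcal/mol in enthalpy above the minimum at the reactant end of the path at ωB97M-V/def2-TZVP//B3LYP-D3(BJ)/def2-SVP in the gas phase. Going from electronic energy to enthalpy at B3LYP-D3(BJ)/def2-SVP in the gas phase lowers the barrier, counted from the minimum at the reactant end of the path, by 1.3 kcal/mol. Free energy comes next, with a barrier of 26.6 kcal/mol in free energy (harmonic, 1 atm) above the minimum at the reactant end of the path at ωB97M-V/def2-TZVP//B3LYP-D3(BJ)/def2-SVP in the gas phase. Going from electronic energy to free energy (harmonic, 1 atm) at B3LYP-D3(BJ)/def2-SVP in the gas phase moves the barrier, counted from the minimum at the reactant end of the path, by 0.9 kcal/mol, which counts as about the same. Turning to the low-mode treatment, the calculation has a barrier of 26.7 kcal/mol in free energy (low modes after Grimme, 1 atm) above the minimum at the reactant end of the path at ωB97M-V/def2-TZVP//B3LYP-D3(BJ)/def2-SVP in the gas phase. The standard state of a free energy fixes the reference concentration of a dissolved species, the amount of it per volume against which its free energy is counted. On the molar standard state, the harmonic treatment gives a barrier of 26.6 kcal/mol in free energy (harmonic, 1 M) above the minimum at the reactant end of the path at ωB97M-V/def2-TZVP//B3LYP-D3(BJ)/def2-SVP in the gas phase. The low-mode treatment on that same standard state gives a barrier of 26.7 kcal/mol in free energy (low modes after Grimme, 1 M) above the minimum at the reactant end of the path at ωB97M-V/def2-TZVP//B3LYP-D3(BJ)/def2-SVP in the gas phase.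

The level of theory is the other thing that varies here. Keeping the structures of the saddle point and of the minima on both sides as B3LYP-D3(BJ)/def2-SVP gave them, the barrier in electronic energy above the minimum at the reactant end of the path in the gas phase is 30.6 kcal/mol at B3LYP-D3(BJ)/def2-SVP, 28.5 kcal/mol at M06-2X/def2-TZVP, 27.5 kcal/mol at PBE0-D3(BJ)/def2-TZVP, 31.7 kcal/mol at ωB97X-D/def2-SVP and 27.5 kcal/mol at ωB97M-V/def2-TZVP. Set against the level of the geometries, in electronic energy in the gas phase, the change from B3LYP-D3(BJ)/def2-SVP to M06-2X/def2-TZVP//B3LYP-D3(BJ)/def2-SVP lowers the barrier, counted from the minimum at the reactant end of the path, by 2.1 kcal/mol. A second comparison is this one: in electronic energy in the gas phase, the change from B3LYP-D3(BJ)/def2-SVP to PBE0-D3(BJ)/def2-TZVP//B3LYP-D3(BJ)/def2-SVP lowers the barrier, counted from the minimum at the reactant end of the path, by 3.1 kcal/mol. In the third comparison, in electronic energy in the gas phase, the change from B3LYP-D3(BJ)/def2-SVP to ωB97X-D/def2-SVP//B3LYP-D3(BJ)/def2-SVP raises the barrier, counted from the minimum at the reactant end of the path, by 1.1 kcal/mol.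

Where the step leads is the last question. The step ends at a reaction energy in electronic energy between the minima at the two ends of the path at ωB97M-V/def2-TZVP//B3LYP-D3(BJ)/def2-SVP in the gas phase that comes to -10.0 kcal/mol. The calculation also holds a reaction energy in electronic energy between the minima at the two ends of the path at B3LYP-D3(BJ)/def2-SVP in the gas phase that comes to -7.8 kcal/mol. The blind forecast of -19.0 kcal/mol for the reaction energy in electronic energy between the minima at the two ends of the path at ωB97M-V/def2-TZVP//B3LYP-D3(BJ)/def2-SVP in the gas phase was 9.0 kcal/mol too low.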